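Let us put the step on the board: `[CH:9]#[N+:6][CH2-:8].CN(c1ccccc1)[C:3]#[N:4]>>CN(c1ccccc1)[C:3]1=[N:4][CH2:8][N:6]=[CH:9]1`. Two bonds have to be made, C9-C3 and C8-N4, and the drawing shows no bond that breaks outright. C3-N4 and N6-C9 are each drawn triple on the left and double on the right. In the left-hand partner with three heavy atoms, C9 is the carbon with one hydrogen, joined by a triple bond to N6, which carries the formal plus charge, and C8 is the methylene end, which carries the formal minus charge. In the other partner, C3 is the cyano carbon on the nitrogen that bears the methyl and phenyl groups, and N4 is the terminal cyano nitrogen. The new bonds tie both ends of the first partner to the two atoms of the cyano group, so a five-membered ring closes, running C3, N4, C8, N6, C9, and the product is drawn with no formal charges.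

The step drawn here, read from left to right, is a 1,3-dipolar cycloaddition of a nitrile ylide to a nitrile.

We want to know what this step costs, and what each level of theory makes of it. The saddle point and the minima on both sides were optimised at B3LYP-D3(BJ)/def2-SVP, and every other level we take up is a single point on those geometries. Before any number, the convention: what follows is electronic energy at B3LYP-D3(BJ)/def2-SVP in the gas phase wherever nothing else is named, with each barrier counted from the separated molecules.

How high is the barrier, and what separates the two sides? The calculation finds a barrier in electronic energy above the separated molecules at B3LYP-D3(BJ)/def2-SVP in the gas phase that comes to 7.0 kcal/mol. Beside it we write a -68.6 kcal/mol reaction energy in electronic energy between the separate, relaxed molecules of the two sides at B3LYP-D3(BJ)/def2-SVP in the gas phase.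

Now we keep the functional and change the basis set, with a single point at B3LYP-D3(BJ)/def2-TZVP. What do the same two questions get there? The step now carries a barrier in electronic energy above the separated molecules at B3LYP-D3(BJ)/def2-TZVP//B3LYP-D3(BJ)/def2-SVP in the gas phase that comes to 9.0 kcal/mol. Next to it stands a -62.9 kcal/mol reaction energy in electronic energy between the separate, relaxed molecules of the two sides at B3LYP-D3(BJ)/def2-TZVP//B3LYP-D3(BJ)/def2-SVP in the gas phase. In electronic energy in the gas phase, the change from B3LYP-D3(BJ)/def2-SVP to B3LYP-D3(BJ)/def2-TZVP//B3LYP-D3(BJ)/def2-SVP raises the barrier, counted from the separated molecules, by 2.0 kcal/mol.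

Then we keep that basis set and change the functional, with a single point at ωB97M-V/def2-TZVP. And what do we write on the board for this one? The step carries a barrier in electronic energy above the separated molecules at ωB97M-V/def2-TZVP//B3LYP-D3(BJ)/def2-SVP in the gas phase that comes to 9.6 kcal/mol. Next to it stands a -71.5 kcal/mol reaction energy in electronic energy between the separate, relaxed molecules of the two sides at ωB97M-V/def2-TZVP//B3LYP-D3(BJ)/def2-SVP in the gas phase. In electronic energy in the gas phase, the change from B3LYP-D3(BJ)/def2-SVP to ωB97M-V/def2-TZVP//B3LYP-D3(BJ)/def2-SVP raises the barrier, counted from the separated molecules, by 2.6 kcal/mol.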